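`C#CO[CH:3](N)[OH:1]`

Start with the drawing: C3 is a saturated carbon carrying four different groups, namely the hydrogen H3, the hydroxyl oxygen O1, an amino group and an ethynyloxy group, and O1 carries the hydrogen H1. The reaction as drawn: `C#CO[CH:3](N)[OH:1]>>C#CO[C:3](N)=[O:1].[H][H]`. A hydrogen-hydrogen bond forms, a carbon-hydrogen bond breaks, a hydrogen-oxygen bond breaks and a carbon-oxygen single bond becomes a double bond: this pattern the step shares with the other members of its class, steps that start from one molecule, all from two public data sets, all recomputed alike. Of a structure only the changing bonds, and which of them have an atom in common, decide on membership; 9 non-hydrogen atoms is the largest member's size. The reactant is one small neutral molecule, and every change happens on the C3-O1 unit. Next to C3 stand two heteroatoms outside the reacting set: the amino nitrogen with its two hydrogens, and the ether oxygen that links C3 to a carbon-carbon triple bond with a terminal hydrogen. H3 and H1 sit on neighbouring atoms, with the C3-O1 bond between them. Two bonds break and one forms: C3-H3 breaks, O1-H1 breaks, and H1-H3 forms, and that new bond leaves as a molecule of dihydrogen, `[H][H]`. At the saddle point the reacting atoms C3, O1, H1 and H3 form a ring of four atoms. The C3-O1 bond rises to a double bond. The organic product, `C#CO[C:3](N)=[O:1]`, is an ethynyl carbamate: C3 now bears the carbonyl oxygen O1 and no hydrogen, and O1 bears no hydrogen either. Electronic energies in the gas phase, barriers from the minimum at the reactant end of the path; both levels on geometries from B3LYP-D3(BJ)/def2-SVP. Between B3LYP/def2-SVP and B3LYP-D3(BJ)/def2-SVP this step's barrier moves by -1.0 kcal/mol: from 73.8 kcal/mol to 72.8 kcal/mol. For that change the class's median is -0.5 kcal/mol over 106 steps computed alike; eight of ten lie between -1.0 kcal/mol and -0.3 kcal/mol; this step lies at the lower edge of that span. The class's median move is small, -0.5 kcal/mol, so it is the allowance that counts; the barrier at B3LYP-D3(BJ)/def2-SVP of a next step computed alike is estimated by its barrier at B3LYP/def2-SVP with the class's median added, give or take 0.5 kcal/mol: eight of ten or more of the counted steps lay inside. This step's own barriers, 73.8 kcal/mol at B3LYP/def2-SVP and 72.8 kcal/mol at B3LYP-D3(BJ)/def2-SVP, differ by 1.0 kcal/mol; once the median is added the distance is 0.5 kcal/mol (the sum: 73.3 kcal/mol): within the allowance. This step is itself among the 106 steps counted.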